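`c1(cc(C(C([N:1]([c:2]2[c:6]([n:4]c(N3CCN(C)CC3)nc2)-[c:3]2[cH:7]ccc[c:9]2[CH3:5])C)=O)(C)C)cc(C(F)(F)F)c1)C(F)(F)F`

Look first at the rings. A pyrimidine ring sits at the centre, and its C6 joins C3 of a benzene ring by a single bond. The pyrimidine carbon between the two ring nitrogens, one of them N4, carries a piperazine ring with a methyl group on its far nitrogen. From C2 hangs N1, which holds a methyl group and an amide carbonyl; that carbonyl leads through a carbon with two methyl groups to a second benzene ring bearing two trifluoromethyl groups. Here is the drawing: `c1(cc(C(C([N:1]([c:2]2[c:6]([n:4]c(N3CCN(C)CC3)nc2)-[c:3]2[cH:7]ccc[c:9]2[CH3:5])C)=O)(C)C)cc(C(F)(F)F)c1)C(F)(F)F`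

You asked what it costs to turn the first benzene ring about C3-C6. No bond forms or breaks: this is the passage of two linked aromatic rings through a common plane. All the figures below come from one calculation. The source of both geometries and energies is OrbMol v2, which is a neural network potential. C2 and N4 are the ring neighbours of C6, while C7 and C9 are the ring neighbours of C3. Next to the axis, C2 bears a nitrogen substituent, N4 is bare, C9 bears a methyl group and C7 bears a hydrogen.

Which atoms pass each other during the turn, how tight do the contacts get, does the framework give way, and what energy does the passage take? At the saddle point C9 faces N4 and C7 faces C2. The twist of one ring against the other goes from about 45° before the turn to 1° in the transition state and to about 70° after the turn. The dihedral angle C9-C3-C6-C2 measures -178° at the transition state. On the edge where C9 faces N4, the closest contact at the saddle point is H5···N4 at 2.48 Å, and on the edge where C7 faces C2, the closest contact at the transition state is H7···N1 at 2.10 Å. At the transition state C3-C6 stands at 1.50 Å; it is 1.49 Å before the turn and 1.49 Å after the turn. The potential imitates ωB97M-V/def2-TZVPD. The angle C7-C3-C6 runs from 119° before the turn to 120° at the transition state and to 120° after the turn. Gas-phase electronic energy is meant, counted from the starting form. The passage demands a climb of 7.5 kcal/mol to the saddle point. One initial conformer lies behind the barrier. The end lies 1.9 kcal/mol above the start, leaving 5.6 kcal/mol for the reverse step. A second flat form, C9 beside C2, was left out.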